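What could the forecaster see, and what could it not? It had the structures, the bonds that change, the level and the medium, and it had no number from the calculation. The reaction as drawn is `C=CC[N+:5](=[CH2:9])[O-:7].CC(=O)[C:4](C)=[CH2:2]>>C=CC[N:5]1[CH2:9][CH2:2][C@@:4](C)(C(C)=O)[O:7]1`. The step drawn here, read from left to right, is a 1,3-dipolar cycloaddition of a nitrone to an alkene. Partner A is `C=CC[N+:5](=[CH2:9])[O-:7]`, which bears N5, O7 and C9, and partner B is `[CH2:2]=[C:4](C)C(C)=O`, which bears C2 and C4.

Read the drawing before anything else. In partner A, N5 carries a formal positive charge and O7 a formal negative one; N5 is double-bonded to the methylene carbon C9 and also bears an allyl group. In partner B, the terminal methylene C2 is double-bonded to C4, and C4 bears a methyl group and an acetyl group. The two new bonds are C9-C2 and O7-C4, and each joins an end of partner A to an end of partner B. With both in place, N5, C9, C2, C4 and O7 make a five-membered ring, C9-N5 drops to a single bond and C2-C4 drops to a single bond.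

What questions stand open at this point? The length of each forming bond at the transition state, the look of that state, and the height of the barrier. The forecaster reasoned that C9 would be the more reactive end of the dipole and that the terminal methylene C2 would be easy to reach. It judged that C9-C2 would be the shorter of the two forming bonds. The forecaster thought that bonding to oxygen would develop slowly. It expected the fully substituted C4 to keep O7-C4 long as well. The forecaster concluded that both bonds would be long at an early transition state. The forecaster expected the barrier to be raised by the two substituents on C4. It also expected a cost from the loss of conjugation between the alkene and the acetyl group.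

Now the calculation. The transition state it locates is exo, the acetyl carbonyl group is s-cis to the C2-C4 double bond, and the reacting atoms form a ring of five atoms. How long is the carbon-carbon contact there? The optimised saddle point has C9-C2 measuring 2.05 Å at the transition state. The forecast of 2.18 Å for C9-C2 came out 0.13 Å too long, which counts as a hit. And the contact at oxygen? The same structure has O7-C4 measuring 2.30 Å. The forecast of 2.62 Å for O7-C4 came out 0.32 Å too long. What yardstick do these distances need? The finished ring supplies it, with C9-C2 measuring 1.53 Å at the product end of the path and O7-C4 measuring 1.44 Å.

A distance is one view of a bond; what else is needed to judge it? The calculation offers a second measure. The bond orders are of Wiberg's kind, in the IAO basis and the charges are IAO charges, at B3LYP-D3(BJ)/def2-SVP. Among the bonds drawn in partner A and partner B stand C9-N5 with a bond order of 1.33 at the transition state, C2-C4 with a bond order of 1.45 and N5-O7 with a bond order of 1.24. For the forming bonds, the bond order of C9-C2 at the transition state, 0.46, is larger than that of O7-C4, 0.25. Each can then be read against its own full change along the path. C9-C2 stands at 46% of its change in bond order at the transition state, and O7-C4 stands at 26% of its change in bond order. The two forming bonds have made 36% of their change in bond order on average. The blind forecast that the transition state would be early holds: the transition state is early. One figure remains for the balance of the forming bonds: the saddle point carries a synchronicity of 0.73 at the transition state. Does an intermediate interrupt the path? The path has a single stage. Along the path O7-C4 lags behind C9-C2.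

Which way does charge move between the partners? In the frontier orbitals, the gap from the HOMO of partner B to the LUMO of partner A at B3LYP-D3(BJ)/def2-SVP, 6.2 eV, is larger than the gap from the HOMO of partner A to the LUMO of partner B at B3LYP-D3(BJ)/def2-SVP, 4.6 eV. The saddle point itself gives a second view. Partner A has given up 0.05 e of charge at the transition state, and partner B has taken up 0.05 e of charge at the transition state.

What remains is the energy, and a convention has to be fixed for it. The level is ωB97M-V/def2-TZVP//B3LYP-D3(BJ)/def2-SVP in the gas phase, the energies are given in electronic energy and a barrier is counted from the separated molecules, unless something else is named. How far apart do the two sides of the step lie? The answer is a -36.9 kcal/mol reaction energy in electronic energy between the separate, relaxed molecules of the two sides at ωB97M-V/def2-TZVP//B3LYP-D3(BJ)/def2-SVP in the gas phase. How high is the climb to the saddle point, and how much does it depend on the method? On the geometries optimised at B3LYP-D3(BJ)/def2-SVP, the saddle point's and those of the minima on both sides, the barrier in electronic energy above the separated molecules in the gas phase comes to 7.4 kcal/mol at B3LYP-D3(BJ)/def2-TZVP, 4.9 kcal/mol at PBE0-D3(BJ)/def2-TZVP, 7.0 kcal/mol at ωB97X-D/6-311+G(d,p) and 7.9 kcal/mol at ωB97M-V/def2-TZVP. The blind forecast of 13.5 kcal/mol for the barrier in electronic energy above the separated molecules at ωB97M-V/def2-TZVP//B3LYP-D3(BJ)/def2-SVP in the gas phase came out 5.6 kcal/mol too high.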